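Here is the step, and you start from the groups on its reacting atoms: `CCC(=O)[C:6]#[N+:4][S-:2].O=S(=O)(c1ccc(Cl)cc1)[C:9]#[N:5]>>CCC(=O)[c:6]1[n:4][s:2][c:9](S(=O)(=O)c2ccc(Cl)cc2)[n:5]1`. The step drawn here, read from left to right, is a 1,3-dipolar cycloaddition of a nitrile sulfide to a cyano group. What sits on C6 in the nitrile sulfide? A ketone carbonyl carbon, which in turn carries an ethyl group. C6 is joined by a triple bond to N4, and N4 carries S2, the terminal atom of that chain. The formal charges stand at those two atoms: plus on N4, minus on S2. And the partner? In the cyano compound, the cyano carbon C9 is joined by a triple bond to the terminal nitrogen N5, and C9 carries a sulfonyl group. The sulfonyl sulfur has two oxygens and a benzene ring, and that ring has a chlorine para to the sulfur. Which atoms meet? Two bonds form: C6-N5 joins the carbon of the nitrile sulfide to the nitrogen of the cyano group, and S2-C9 joins the sulfur of the nitrile sulfide to the cyano carbon. Does any bond break as drawn? No: C6-N4 and N5-C9, each triple on the left, stand as ring bonds on the right. What do you have on the product side? One molecule, with a five-membered ring of S2, N4, C6, N5 and C9, the ketone group on C6 and the sulfonyl group on C9, and with no formal charge on N4 or S2. A reaction energy is the difference between the separate, relaxed molecules of the two sides; all energies are electronic energies in the gas phase; the two levels differ in how the energy is computed, not in the structures: the geometries are those of B3LYP-D3(BJ)/def2-SVP. From M06-2X/def2-TZVP to ωB97M-V/def2-TZVP this step's reaction energy goes from -62.8 kcal/mol to -67.8 kcal/mol; that is a shift of -5.0 kcal/mol. In this class, with 68 steps counted, shifts run from -5.7 kcal/mol to -4.2 kcal/mol in eight cases of ten, with a median of -5.0 kcal/mol; this step, one of those counted, lies inside that span. On a further step of the class, the estimate of the reaction energy at ωB97M-V/def2-TZVP is the value at M06-2X/def2-TZVP less 5.0 kcal/mol, allowing 0.8 kcal/mol, that span's farthest reach from its median; what the margin covers is the shift's spread among the counted steps, not the error of either level. On this step -62.8 kcal/mol less 5.0 kcal/mol gives -67.8 kcal/mol, which is the value computed at ωB97M-V/def2-TZVP to the tenth; without the median shift the two values lie 5.0 kcal/mol apart.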